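`C[C:2](=[O:3])[C:4](C1OCCO1)=[C:7]=[O:10].C[C:1]#[CH:9]>>C[c:2]1[o:3][c:1](C)[cH:9][c:7](=[O:10])[c:4]1C1OCCO1`

`C[C:2](=[O:3])[C:4](C1OCCO1)=[C:7]=[O:10].CO[C:1]#[CH:9]>>CO[c:1]1[o:3][c:2](C)[c:4](C2OCCO2)[c:7](=[O:10])[cH:9]1`

Each of the two reactions drawn here, read from left to right, is a [4+2] cycloaddition of an alpha-oxoketene with an alkyne to a 4H-pyran-4-one.

The single change between the two structures is the group on C1 of the alkyne: the methyl member carries a methyl group there, and the methoxy member carries a methoxy group, bonded to C1 through its oxygen. C1 gains a bond in the reaction, so the changed group stands directly on a reacting atom. The other alkyne carbon, C9, bears a hydrogen in both members. The alpha-oxoketene is the same molecule in both members. Its central carbon C4 carries a five-membered dioxolane ring and is joined to two further carbons: the ketone carbon C2, which holds a methyl group and the oxygen O3, and the ketene carbon C7, which ends in O10. Two bonds form, O3-C1 and C7-C9, and no bond breaks as drawn. These two bonds close a six-membered ring of O3, C2, C4, C7, C9 and C1. Within this ring, O3-C2 drops to a single bond, C2-C4 rises to a double bond, C4-C7 drops to a single bond, and the triple bond C1-C9 becomes a double bond. Each product is a pyranone with the carbonyl oxygen O10 on C7, the dioxolane ring on C4, a methyl group on C2 and a hydrogen on C9. The product of the methyl member has a second methyl group on C1, and that of the methoxy member has the methoxy group on C1.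

Both kinds of energy are computed on one set of geometries, optimised at B3LYP-D3(BJ)/def2-SVP, with the harmonic frequencies from there; either member's barrier starts from the separated molecules; every barrier below is computed at B3LYP-D3(BJ)/def2-SVP in the gas phase; two barriers that lie 1.0 kcal/mol or less apart count as too close to call; for the free energies every molecule counts as an ideal gas at 1 atm and 298.15 K; at the saddle point the two molecules move as one: of two molecules' translation and rotation only one molecule's is left, and the free energy counts that loss where the electronic energy does not. The methyl member comes to a barrier of 13.9 kcal/mol in electronic energy, the methoxy member to one of 5.0 kcal/mol; the methoxy member's is the lower by 8.9 kcal/mol. In free energy the calculation gives 26.5 kcal/mol for the methyl member and 18.5 kcal/mol for the methoxy member, a gap of 8.0 kcal/mol with the methoxy member as the lower. The methyl member's barrier moves by +12.6 kcal/mol from electronic energy to free energy, the methoxy member's by +13.5 kcal/mol; with its sign, as the methoxy member's barrier less the methyl member's, the gap reads -8.9 kcal/mol and then -8.0 kcal/mol: a move of 0.9 kcal/mol. Across 299 counted pairs of 216 reactions in this class, 12.7 kcal/mol is the median size of a barrier's move and 0.5 kcal/mol that of a gap's; eight of ten gaps move by 0.8 kcal/mol or less; where the gap is called in electronic energy, in 196 pairs, the order holds in free energy in 170, turns in none and is too close to call in 26; the count takes in this pair too. Turning to a further pair of the class, the gap in free energy is usually found within 0.8 kcal/mol of the gap in electronic energy; a barrier by itself moves by 12.7 kcal/mol in the median, at least twice as far as a gap (0.5 kcal/mol); how true the harmonic treatment is lies outside these numbers. With 0.9 kcal/mol, the move of this pair's gap lies beyond the allowance of 0.8 kcal/mol; the methoxy member has the lower barrier in electronic energy and in free energy alike: the order holds.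

How often such an estimate holds was counted on some computed cases of the class; for further cases it may hold less often.

Outside that comparison, on the same geometries, the more reliable ωB97M-V/def2-TZVP gives electronic barriers of 21.3 kcal/mol for the methyl member and 12.1 kcal/mol for the methoxy member.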